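Looking at `C1(C(=O)O[C@H](C[N:9]2CCC(CC2)c2ccccc2)C1)(CC)CC.C([CH2:3][Br:6])=C>>C=C[CH2:3][N@+:9]1(C[C@@H]2CC(CC)(CC)C(=O)O2)CC[C@@H](c2ccccc2)CC1.[Br-:6]`, the forecaster thought first of the charge that would have to separate, with only the attraction inside the emerging ion pair to offset it.

As drawn, the step is an SN2 attack on an alkyl halide by a tertiary amine.

As drawn, N9 belongs to a six-membered ring and has three carbon neighbours, and C3 carries Br6 beside a vinyl group. N9-C3 forms and C3-Br6 breaks.

The forecaster reasoned that bromide would be a good leaving group. It reasoned that the adjacent vinyl group would stabilize C3 in the transition state. A trialkyl nitrogen should also be a strong, polarizable nucleophile. The forecaster thought that its alkyl framework could disperse the developing positive charge. The branched arm on N9 should hamper the approach of the allyl group. The forecaster reasoned that contacts between the two partners would be partly lost in the ordered linear arrangement. It argued that the lactone carbonyl might add slight electrostatic help. Weighing these effects, the forecaster concluded on one value for the barrier.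

The forecaster expected C3-Br6 to be stretched well beyond its normal length, since substantial ionization would be needed. It expected N9-C3 to be fairly advanced but clearly longer than a finished ammonium bond. The forecaster reasoned that the branching at the nitrogen and the allylic stabilization would both favour a somewhat loose transition state.

Both energies and geometries come from a neural network potential, OrbMol v2.

Numbers mean gas-phase electronic energy, measured from the complex of both partners, unless said otherwise.

The calculation yields a barrier of 27.5 kcal/mol. The barrier rests on one initial conformer.

The blind guess of 16.0 kcal/mol for the barrier was 11.5 kcal/mol too low.

Now the geometry of the saddle point and the bonding in it. Bond orders (Wiberg) and charges stem from GFN2-xTB.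

The three reacting atoms make an angle N9-C3-Br6 of 164° in the transition state. The bond between nitrogen and carbon has an N9-C3 bond order of 0.37 at the transition state. The product carries an N9-C3 length of 1.52 Å at the product end, and the saddle point has N9-C3 at 1.97 Å at the saddle.

The forecast of 2.10 Å for N9-C3 ended up 0.13 Å too long.

The bond between carbon and bromine has a C3-Br6 bond order of 0.43. Beside a C3-Br6 distance of 1.96 Å in the path's first minimum stands a C3-Br6 distance of 2.59 Å at the saddle point.

The forecast of 2.50 Å for C3-Br6 lay 0.09 Å too short. The potential approximates ωB97M-V/def2-TZVPD.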